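`C[N:7]1[C:4](=[O:6])[C:9](=[O:3])[C:10](Cl)=[C:5]1c1ccco1`

What has to happen to N7-C4 and C4-C9 in `C[N:7]1[C:4](=[O:6])[C:9](=[O:3])[C:10](Cl)=[C:5]1c1ccco1>>C/[N:7]=[C:5](\c1ccco1)[C:10](Cl)=[C:9]=[O:3].[C-:4]#[O+:6]`?

As drawn, from left to right, this step is a loss of carbon monoxide from a pyrrole-2,3-dione to an imidoylketene.

Both bonds you ask about break, and no bond forms between atoms that were apart. To see what that does, take the reactant as drawn: a five-membered ring of N7, C4, C9, C10 and C5. N7 carries a methyl group. C4 is a carbonyl carbon, double-bonded to O6, and its neighbour C9 is a second carbonyl carbon, double-bonded to O3. C10 bears a chlorine atom and a double bond to C5, and C5 bears a furan ring, attached through the ring carbon next to the furan oxygen. C4 and O6 leave as carbon monoxide, drawn with a triple bond C4-O6, a formal negative charge on C4 and a formal positive charge on O6. The other product is an open chain running from N7 through C5 and C10 to C9. In that chain N7-C5 rises to a double bond, C10-C5 drops to a single bond, and C9-C10 rises to a double bond. C9 then has two double bonds, one to C10 and one to O3.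

Each barrier stands above the reactant at its lowest located minimum; one level serves throughout, B3LYP-D3(BJ)/def2-SVP, and the energies are electronic; no structure was relaxed in a solvent model: each such model acts on the gas-phase geometries as they are. For this step the calculation gives a barrier of 53.9 kcal/mol in the gas phase and of 59.7 kcal/mol in a conductor-like polarizable continuum model of acetonitrile; that makes a shift of +5.8 kcal/mol. Among the steps counted for the class, 245 in all, the shifts centre on a median of +5.1 kcal/mol, with eight of ten inside +4.0 kcal/mol to +6.0 kcal/mol; this step belongs to those counted and lies within that span. If a further step of this class is in question, to get the barrier in the conductor-like model of acetonitrile, add 5.1 kcal/mol to the one in the gas phase; the margin on that is 1.1 kcal/mol, the span's greatest distance from the median; such a margin leaves the continuum model's own error aside. Taking this step as the case, 53.9 kcal/mol plus 5.1 kcal/mol is 59.0 kcal/mol, and the calculation in the conductor-like model of acetonitrile has 59.7 kcal/mol; the gap, 0.7 kcal/mol, lies inside the margin; had nothing been added, 5.8 kcal/mol would lie between the two.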